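In `[CH:2]#[N+:7][CH2-:6].Cc1ccc([C:3]#[C:9]C)cc1>>Cc1ccc([C:3]2=[C:9](C)[CH2:6][N:7]=[CH:2]2)cc1`, two new bonds have to be made and none broken: C2-C3 joins the methine end of one partner to one alkyne carbon, and C6-C9 joins the methylene end of that partner to the other alkyne carbon. The partner that supplies C2 and C6 is a chain of three heavy atoms: C2 carries one hydrogen and a triple bond to N7, N7 carries the formal positive charge and a single bond to C6, and C6 is a methylene carbon with the formal negative charge. Neither C2 nor C6 carries a substituent other than hydrogen. The second partner is an alkyne with a substituent on each end of its triple bond: C3 bears a para-methylphenyl group and C9 bears a methyl group. The product is an uncharged molecule with a new five-membered ring. In that ring the C3-C9 triple bond has become a double bond, the triple bond at N7 has become a double bond to C2, and C6 is a neutral methylene carbon.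

30 reactions that we have computed ourselves make up a card (the numbers of one class's reactions, counted together) of this reaction's class: each is, as drawn, a 1,3-dipolar cycloaddition of a nitrile ylide to an alkyne; all of them pair a nitrile ylide with a disubstituted alkyne. A barrier counts from the complex of the two partners; all energies are electronic, at ωB97M-V/def2-TZVP//B3LYP-D3(BJ)/def2-SVP in the gas phase. The card's barriers have a median of 13.1 kcal/mol; eight of ten lie between 10.8 kcal/mol and 16.2 kcal/mol. The card's test on itself: each member is left out in turn and given the median of the others; the mean absolute error is 1.7 kcal/mol, and 70% of the estimates lie within two kcal/mol. This reaction's own estimate, made without it, is 13.1 kcal/mol. The barrier that the calculation finds for this reaction is 16.8 kcal/mol. Held against the range that eight in ten of the card's barriers fill, this barrier lies over its upper end. The estimate stands 3.7 kcal/mol too low, which is larger than the 1.7 kcal/mol that the card errs by on the mean. At the saddle point, C2-C3: between 2.33 Å and 2.51 Å in eight of ten of the card's reactions, 2.45 Å by the card's estimate, 2.50 Å in the calculation; C6-C9: between 2.42 Å and 2.63 Å in eight of ten of the card's reactions, 2.54 Å by the card's estimate, 2.39 Å in the calculation. Of the two forming bonds the estimate makes C6-C9 the longer; in the calculation it is C2-C3: the wrong way round.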